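`[CuH:1]<-1<-2(<-[CH:2](CONC([C@@H](C)N3C(=O)S/C(=C\CCCC)C3=O)=O)=[CH2:4]1)<-[P](C)(CC[P:5]2(C)C)C`

On Cu1 sit a hydride, H1, and an alkene held side-on through C2 and C4, alongside phosphorus atoms, P5 among them. The phosphorus atoms and their carbon bridge form a ring with Cu1, and that ring is present in both drawings. C2 also carries an oxygen-linked amide chain. A stereocentre bearing a methyl group joins that amide to a ring of sulfur, nitrogen and carbon. Carbonyl groups flank the ring nitrogen, and a second alkene, outside the ring, carries a butyl group.

Here is the step, with the labels that the rest of this note uses: `[CuH:1]<-1<-2(<-[CH:2](CONC([C@@H](C)N3C(=O)S/C(=C\CCCC)C3=O)=O)=[CH2:4]1)<-[P](C)(CC[P:5]2(C)C)C>>[Cu:1]<-1(<-[P](CC[P:5]1(C)C)(C)C)[C@H:2]([CH3:4])CONC([C@@H](C)N1C(/C(SC1=O)=C/CCCC)=O)=O`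

The change drawn is an insertion of an alkene into a copper-hydrogen bond that leaves copper on the inner carbon. In the drawing C4-H1 forms while Cu1-H1 and Cu1-C4 break. The tie between Cu1 and C2 is present in both drawings, and in the final one C4 has become a methyl group on C2. Structures and energies were produced by a neural network potential named OrbMol v2; OrbMol v2 was fitted to ωB97M-V/def2-TZVPD, and a small network trained at that level on like steps corrected energies and geometries alike. In the starting complex Cu1 holds bis(dimethylphosphino)ethane.

Two things stay open when you look at the drawing. Which alkene carbon ends up carrying copper? The direction of addition was set by the drawing and not found by the calculation, and the direction that puts Cu1 on C4 is not covered here. Does the hydride have another target in this molecule, such as the second alkene or a carbonyl group? Whether the hydride would take another group of the molecule first was not examined. Just this one step of the cycle was computed. All three points were calculated as singlets.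

Now walk through the shape, beginning with the contacts on the metal. Cu1-H1 is 1.58 Å at the start and 1.60 Å at the saddle. At the transition state Cu1-C4 is 2.07 Å; it is 2.09 Å at the start and 3.00 Å at the end. Next come the new bond and the alkene that receives it. C4-H1 is 1.67 Å in the transition structure and 1.09 Å at the end. At the start C2-C4 is 1.37 Å, at the transition state 1.43 Å, at the end 1.53 Å. Last, look at what holds copper once H1 has moved to C4. At the end Cu1-C2 comes to 2.01 Å. Cu1-P5 is 2.29 Å in the transition structure and 2.33 Å at the end.

Then come the energies. Barriers count from the first minimum, as gas-phase electronic energy. The forward step has a barrier of 8.6 kcal/mol. A single initial conformer stands behind the barrier. Counted from the start, the final form is 18.0 kcal/mol lower. The same saddle point gives an activation barrier of 26.6 kcal/mol for the way back. Keep one caveat beside all of these figures when you use them. Zero-point energy is not part of the electronic energies, while a hydrogen moves in this step.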